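In `Fc1ccccc1/[C:6]([CH:8]=[CH2:7])=[CH:3]/[CH:1]=[CH:4]\[CH3:11]>>Fc1ccccc1[C:6](=[CH:8]/[CH3:7])/[CH:3]=[CH:1]\[CH:4]=[CH2:11]` the bond to be made is H11-C7 and the bond to be broken is H11-C11. The step drawn here, read from left to right, is a [1,7]-sigmatropic hydrogen shift.

What is the starting molecule? It is an open-chain triene, `[CH2:7]=[CH:8]/[C:6](=[CH:3]\[CH:1]=[CH:4]/[CH3:11])c1ccccc1F`, built on seven carbons in a row: C11, C4, C1, C3, C6, C8, C7. As drawn, the double bonds of that chain are C1-C4, C3-C6 and C7-C8, and the single bonds between them are C1-C3 and C6-C8.

What stands at the two ends of the chain? C11 is a methyl carbon bonded to C4, and H11 is one of its three hydrogens. C7 is a methylene end bonded to C8, and it bears two hydrogens. Five carbons lie between these two ends.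

What else does the chain carry? C6 bears a phenyl ring of six carbons, with a fluorine on the ring carbon next to the point of attachment. C3, C1, C4 and C8 each bear one hydrogen. The ring has no bond among those that change.

What happens to the rest of the chain? All six of its carbon-carbon bonds change order in the same step, and the carbon skeleton keeps its connections. C11-C4, C1-C3 and C6-C8 each rise to a double bond. C4-C1, C3-C6 and C8-C7 each drop to a single bond.

What is new in the product, `[CH2:11]=[CH:4]/[CH:1]=[CH:3]\[C:6](=[CH:8]/[CH3:7])c1ccccc1F`? C7 now bears three hydrogens, the former H11 among them, as a methyl group, and C11 is a methylene end with two hydrogens.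

Gas phase, electronic energies, barriers from the reactant at its lowest located minimum; the geometries come from B3LYP-D3(BJ)/def2-SVP.

From B3LYP-D3(BJ)/def2-SVP to B3LYP-D3(BJ)/def2-TZVP this step's barrier goes from 22.0 kcal/mol to 24.2 kcal/mol: by +2.2 kcal/mol.

Of its class 151 steps are computed alike: for them that move has a median of +2.1 kcal/mol, and eight of ten lie between +1.8 kcal/mol and +2.7 kcal/mol: this step lies inside that span.

What to allow for on a next step of this class computed alike: 0.6 kcal/mol around the barrier at B3LYP-D3(BJ)/def2-SVP with the class's median added, as in eight of ten or more of these steps.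

Held against this step: the sum, 24.1 kcal/mol, lies 0.1 kcal/mol from the barrier at B3LYP-D3(BJ)/def2-TZVP, 24.2 kcal/mol: inside the allowance.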